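Look at what sits around the reacting atoms in `C[CH2:8][CH2:3][OH:10].O[NH:2][CH:9]=[O:4]>>[O:10]=[CH2:3].C[CH2:8][CH:9]([OH:4])[NH:2]O`. The alcohol carries its hydroxyl group on C3, with H10 on O10, and next door is C8, a methylene carbon that bears the methyl group. In the other molecule, C9 is a formyl carbon: it has a double bond to O4 and a single bond to N2, and N2 carries a hydroxyl group of its own.

Now compare the two sides of the arrow. Two bonds form and two break. The C3-C8 bond breaks and the C8-C9 bond forms, which hands the ethyl fragment over to the formyl carbon. The O10-H10 bond breaks and the H10-O4 bond forms. C3-O10 rises to a double bond, and that carbon and oxygen leave as formaldehyde, while C9-O4 drops to a single bond. At the saddle point six of the seven named atoms form a ring, and a bond that changes only in its computed order, C9-N2, lies outside it.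

That saddle point and the minima on both sides were optimised at B3LYP-D3(BJ)/def2-SVP, and every other level here is a single point on those geometries. A synthetic chemist who wants to quote a barrier for this step has two plain questions. How high is it, and how far does the number differ when another level is applied to the same structures? Barriers are counted from the separated molecules; unless something else is named they are given in electronic energy, in the gas phase, at B3LYP-D3(BJ)/def2-SVP.

Begin with the level that keeps the basis set: going from B3LYP-D3(BJ)/def2-SVP to B3LYP/def2-SVP//B3LYP-D3(BJ)/def2-SVP, in electronic energy in the gas phase, raises the barrier, counted from the separated molecules, by 7.0 kcal/mol. Then come the two levels that share a second basis set. For the first of these, going from B3LYP-D3(BJ)/def2-SVP to M06-2X/def2-TZVP//B3LYP-D3(BJ)/def2-SVP, in electronic energy in the gas phase, raises the barrier, counted from the separated molecules, by 7.6 kcal/mol. For the other, going from B3LYP-D3(BJ)/def2-SVP to ωB97M-V/def2-TZVP//B3LYP-D3(BJ)/def2-SVP, in electronic energy in the gas phase, raises the barrier, counted from the separated molecules, by 9.7 kcal/mol.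

And the barriers themselves, level by level? The barrier in electronic energy above the separated molecules in the gas phase, always with the saddle point and the minima on both sides as optimised at B3LYP-D3(BJ)/def2-SVP, comes to 69.3 kcal/mol at B3LYP-D3(BJ)/def2-SVP, 76.3 kcal/mol at B3LYP/def2-SVP, 76.9 kcal/mol at M06-2X/def2-TZVP and 79.0 kcal/mol at ωB97M-V/def2-TZVP.

How far apart do the two sides of the arrow lie? The calculation puts the step at a reaction energy of 14.3 kcal/mol in electronic energy between the separate, relaxed molecules of the two sides at B3LYP-D3(BJ)/def2-SVP in the gas phase. Beside that stands a reaction energy of 15.1 kcal/mol in electronic energy between the separate, relaxed molecules of the two sides at B3LYP/def2-SVP//B3LYP-D3(BJ)/def2-SVP in the gas phase. The two remaining levels give a reaction energy of 12.3 kcal/mol in electronic energy between the separate, relaxed molecules of the two sides at M06-2X/def2-TZVP//B3LYP-D3(BJ)/def2-SVP in the gas phase and a reaction energy of 11.8 kcal/mol in electronic energy between the separate, relaxed molecules of the two sides at ωB97M-V/def2-TZVP//B3LYP-D3(BJ)/def2-SVP in the gas phase.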